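Question: in the shift of the cyano group from ring nitrogen to ring carbon that turns `N#Cn1ccnc1N` into `N#CC1C=NC(N)=N1`, how high is the barrier, and what does each of several levels of theory give for it on the same set of optimised structures?

Answer. The bonds come from the labelled reaction, `N#[C:5][n:8]1[c:9](N)[n:7][cH:3][cH:1]1>>N#[C:5][CH:1]1[CH:3]=[N:7][C:9](N)=[N:8]1`. C1-C5 forms and N8-C5 breaks. C5 is the carbon of the cyano group. In the reactant it hangs on the ring nitrogen N8, and in the product it hangs on C1, the ring carbon next to N8. The group therefore moves from one ring atom to its neighbour, while the five-membered ring itself stays closed. The rest of the ring has to be redrawn to keep every valence satisfied. C9-N8 rises to a double bond, C3-C1 drops to a single bond, C3-N7 rises to a double bond, and C9-N7 drops to a single bond. C1 keeps its hydrogen and ends with four single bonds, and the amino group stays on C9 throughout.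

The saddle point and the minima on both sides of it were optimised at B3LYP-D3(BJ)/def2-SVP in the gas phase; every other level enters as a single point on those structures. Three things are open. How high is the climb at the level of the geometries? What do the other levels give for it? And what is the share of the dispersion term?

A convention is needed for the energies: unless something else is named, an energy here is an electronic energy at B3LYP-D3(BJ)/def2-SVP in the gas phase, and a barrier is counted from the minimum at the reactant end of the path.

For the climb to the saddle point, keeping the structures of the saddle point and of the minima on both sides as B3LYP-D3(BJ)/def2-SVP gave them, the barrier in electronic energy above the minimum at the reactant end of the path in the gas phase is 51.7 kcal/mol at B3LYP-D3(BJ)/def2-SVP, 51.6 kcal/mol at B3LYP/def2-SVP, 52.0 kcal/mol at M06-2X/def2-TZVP and 51.9 kcal/mol at ωB97M-V/def2-TZVP.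

The reaction energies form a separate matter. At the level of the geometries the step has a 5.2 kcal/mol reaction energy in electronic energy between the minima at the two ends of the path at B3LYP-D3(BJ)/def2-SVP in the gas phase. With the dispersion term left out, the calculation finds a 4.9 kcal/mol reaction energy in electronic energy between the minima at the two ends of the path at B3LYP/def2-SVP//B3LYP-D3(BJ)/def2-SVP in the gas phase. Next in the series stands a 3.3 kcal/mol reaction energy in electronic energy between the minima at the two ends of the path at M06-2X/def2-TZVP//B3LYP-D3(BJ)/def2-SVP in the gas phase. The remaining single point yields a 0.1 kcal/mol reaction energy in electronic energy between the minima at the two ends of the path at ωB97M-V/def2-TZVP//B3LYP-D3(BJ)/def2-SVP in the gas phase.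

Now the shifts of the barrier against the level of the geometries, in the same order. As for dispersion, at B3LYP-D3(BJ)/def2-SVP, in electronic energy, the D3(BJ) dispersion term moves the barrier, counted from the minimum at the reactant end of the path, by 0.1 kcal/mol, which counts as about the same. For the next level, going from B3LYP-D3(BJ)/def2-SVP to M06-2X/def2-TZVP//B3LYP-D3(BJ)/def2-SVP, in electronic energy in the gas phase, moves the barrier, counted from the minimum at the reactant end of the path, by 0.3 kcal/mol, which counts as about the same. Finally, going from B3LYP-D3(BJ)/def2-SVP to ωB97M-V/def2-TZVP//B3LYP-D3(BJ)/def2-SVP, in electronic energy in the gas phase, moves the barrier, counted from the minimum at the reactant end of the path, by 0.2 kcal/mol, which counts as about the same.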